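Start with what hangs on the atoms that react, as drawn: `C=CC[N+:4](=[CH2:2])[O-:6].CS[C:3]#[C:5]C>>C=CC[N:4]1[CH2:2][C:3](SC)=[C:5](C)[O:6]1`. As drawn, from left to right, this step is a 1,3-dipolar cycloaddition of a nitrone to an alkyne.

In the nitrone, N4 carries three partners: an allyl group, attached through its methylene carbon, a double bond to C2, and O6. C2 is a bare methylene end, with two hydrogens and no other substituent. N4 bears the formal positive charge and O6 the formal negative charge, and O6 has no other partner. The carbon-carbon double bond of the allyl group is separated from N4 by one methylene carbon, and none of its atoms is labelled.

The alkyne has a different group on each end. C3 and C5 are joined by a triple bond. C3 carries a methylthio group, attached through sulfur, and C5 carries a methyl group. Neither alkyne carbon bears a hydrogen.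

The labels show which ends pair up: C2 goes to C3, the carbon with the sulfur, and O6 goes to C5, the carbon with the methyl group. Two bonds form in the same step, C2-C3 and O6-C5. C2-N4 drops to a single bond, and the triple bond C3-C5 becomes a double bond. At the saddle point the reacting atoms form a ring of five atoms.

The product has a new five-membered ring, made of one nitrogen, one oxygen and three carbons. N4 keeps its allyl group and now bears no formal charge, and the same goes for O6.

On geometries from B3LYP-D3(BJ)/def2-SVP throughout: electronic energies in the gas phase, with barriers from the separated molecules. At B3LYP-D3(BJ)/def2-SVP this step's barrier is 5.6 kcal/mol, at ωB97M-V/def2-TZVP 10.4 kcal/mol: a move by +4.8 kcal/mol. Of its class 194 steps are computed alike: for them that move has a median of +4.8 kcal/mol, and eight of ten lie between +3.5 kcal/mol and +5.6 kcal/mol: this step lies inside that span. The barrier at B3LYP-D3(BJ)/def2-SVP with the class's median added came within 1.3 kcal/mol of the barrier at ωB97M-V/def2-TZVP in eight of ten or more of these steps: allow for as much on a next step of the class. For this step the sum is 10.4 kcal/mol and the barrier at ωB97M-V/def2-TZVP 10.4 kcal/mol: 0.0 kcal/mol apart, within the allowance.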